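`Brc1ccc([CH2:4][OH:6])cc1.C[CH:9]=[O:5]>>Brc1ccc([CH:4]=[O:6])cc1.C[CH2:9][OH:5]`

`COC[CH2:4][OH:6].C[CH:9]=[O:5]>>COC[CH:4]=[O:6].C[CH2:9][OH:5]`

The two reactions drawn here belong to one class: read from left to right, each is an uncatalysed transfer of two hydrogens from an alcohol to a carbonyl group.

A single group separates the two structures: the one on C4, the carbon that bears the hydroxyl group of the alcohol. In the 4-bromophenyl member, C4 carries a benzene ring with a bromine atom para to the point of attachment; in the methoxymethyl member, it carries a methylene group bonded to a methoxy oxygen. In both alcohols C4 also bears the oxygen O6, the hydrogen H4 and one further hydrogen that stays in place, and O6 bears H6, so each alcohol is primary. The carbonyl compound in both members is acetaldehyde, whose carbon C9 is double-bonded to O5 and carries a methyl group. The bond changes are the same in both members. Two bonds form, H4-C9 and H6-O5, and two break, H4-C4 and O6-H6. C4-O6 rises to a double bond, and C9-O5 drops to a single bond. The varied group is attached directly to C4, an atom that loses a bond, and none of its own bonds changes. The products are ethanol, with the former H4 on C9 and the former H6 on O5, and an aldehyde with C4 as its carbonyl carbon, bearing the brominated ring in the 4-bromophenyl member and the methoxymethyl group in the methoxymethyl member.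

A gap is called only where it is larger than 1.0 kcal/mol; all barriers here come from one level, B3LYP-D3(BJ)/def2-SVP, in the gas phase; one set of geometries, from B3LYP-D3(BJ)/def2-SVP, serves both kinds of energy, and the harmonic frequencies come from there too; both members' barriers are counted from the separated molecules; 298.15 K and 1 atm, ideal gas, are the conditions of the free energies; from two separated molecules a barrier in free energy also counts the free motion that is lost when the two move as one at the saddle point, which the electronic energy leaves out. The 4-bromophenyl member comes to a barrier of 17.4 kcal/mol in electronic energy, the methoxymethyl member to one of 22.2 kcal/mol; the gap is 4.8 kcal/mol, and the lower barrier is the 4-bromophenyl member's. The barriers in free energy are 27.0 kcal/mol for the 4-bromophenyl member and 31.1 kcal/mol for the methoxymethyl member: the two lie 4.1 kcal/mol apart, and the 4-bromophenyl member has the lower barrier. The barriers move by +9.6 kcal/mol for the 4-bromophenyl member and by +8.9 kcal/mol for the methoxymethyl member between electronic energy and free energy; the methoxymethyl member's barrier less the 4-bromophenyl member's makes a gap of +4.8 kcal/mol before the change and of +4.1 kcal/mol after, a move of 0.7 kcal/mol. With 251 pairs of 227 reactions of this class counted, a barrier's move has a median size of 9.8 kcal/mol, a gap's move one of 0.5 kcal/mol, and eight of ten gaps move by no more than 0.9 kcal/mol; among the 135 pairs with a called gap in electronic energy the order is the same in free energy for 109, the other way round for none and too close to call for 26; this pair is among those counted. If a further pair of this class is in question, the estimate of the gap in free energy is the gap in electronic energy, to within 0.9 kcal/mol in eight cases of ten; a barrier by itself moves by 9.8 kcal/mol in the median, at least twice as far as a gap (0.5 kcal/mol); these numbers leave aside how near the harmonic treatment comes to the truth. The gap of this pair moves by 0.7 kcal/mol, which lies within the 0.9 kcal/mol that covers eight cases of ten; the order of the two holds, with the 4-bromophenyl member the lower in electronic energy as in free energy.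

How often such an estimate holds was counted on some computed cases of the class; for further cases it may hold less often.

Outside that comparison, on the same geometries, the more reliable ωB97M-V/def2-TZVP gives electronic barriers of 26.7 kcal/mol for the 4-bromophenyl member and 30.7 kcal/mol for the methoxymethyl member.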